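How far along its path does the saddle point lie in `FC(F)(F)[C:4]1=[C:9](C(F)(F)F)[C@:5]2(c3ccco3)O[C@H:2]1[CH:3]=[CH:8]2>>FC(F)(F)[C:4]#[C:9]C(F)(F)F.c1coc(-[c:5]2o[cH:2][cH:3][cH:8]2)c1`, and where does that stand among steps of the same class?

Let us begin with the bonds, reading the labels across the arrow. Two bonds have to break, C5-C9 and C2-C4, and the drawing gives no new bond between atoms that were apart. Everything else is a change of order between atoms that stay bonded to each other.

The step drawn here, read from left to right, is a retro-Diels-Alder loss of an alkyne from a 7-oxanorbornadiene to a furan.

Now take the reactant slowly. It is a bicycle with seven atoms in its skeleton: a six-membered carbon ring, spanned by a bridge of one oxygen atom. The two bridgehead carbons are C5 and C2, and the oxygen is bonded to each of them. Two carbon bridges of two atoms each run between these bridgeheads, and each holds a double bond: one is made of C4 and C9, the other of C3 and C8. C9 is attached to C5, and C4 is attached to C2. One ring of the bicycle is five-membered and holds the oxygen, and this ring ends as a furan. Its carbons are C2, C3, C8 and C5.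

Follow the atoms across the arrow. When C5-C9 breaks and C2-C4 breaks, the pair C4 and C9 leaves as an alkyne, and C4-C9 rises to a triple bond. In the ring that remains, C5-C8 rises to a double bond, C3-C2 rises to a double bond, and C8-C3 drops to a single bond. The oxygen stays bonded to C5 and C2 and is now the ring oxygen of the new furan.

Next, what the reacting atoms carry. C4 and C9 each bear a trifluoromethyl group, so the departing alkyne has one such group at each end. C5 bears a furan ring, attached through the ring carbon next to that ring's oxygen. C2, C3 and C8 each bear a hydrogen. The two bridgeheads therefore differ as drawn: C5 has no hydrogen, and C2 has one. The second product consists of two furan rings joined by a single bond, the furan ring already present on the left and the one newly made, each linked through a carbon next to its oxygen.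

Energies are electronic, at B3LYP-D3(BJ)/def2-SVP in the gas phase, counted from the minimum at the reactant end of the path; how far a bond has come means the share made of its change in Wiberg bond order between the path's two ends. 27.8 kcal/mol is the barrier, +10.7 kcal/mol the reaction energy. At the saddle point C5-C9 measures 2.39 Å (bond order 0.25) and C2-C4 measures 1.99 Å (bond order 0.45). At the saddle point the two breaking bonds have come 63% of their way on the mean; its class, 90 steps computed alike, has a median of 60%, with eight of ten from 59% to 62%: this step lies at the upper edge of that span, within a point of its end. Of these steps the half with a reaction energy of +11.2 kcal/mol or under has its saddle points at a median of 60%, the other half at 61%: within a point of each other: in this class the two halves do not part; this step is of the less uphill half. From class to class: of the 87 classes computed alike, the third whose median reaction energies are the most downhill (-107.9 kcal/mol to -31.5 kcal/mol) has its classes' saddle points at a median of 27%, the middle third 39%, the third at the uphill end (-9.5 kcal/mol to +39.7 kcal/mol) 51%; this step's class, at +11.2 kcal/mol, is of the last third; for related steps textbooks know this direction, the more downhill the earlier the saddle point, as the Hammond postulate. On a next step of this step's class allow for 2 points to either side of the class's median: eight of ten or more of its steps lie within that. With the geometries unchanged, a better level, ωB97M-V/def2-TZVP, gives this step a barrier of 35.5 kcal/mol and a reaction energy of +17.0 kcal/mol. At ωB97M-V/def2-TZVP the median reaction energy for this step's class would be about +14 kcal/mol in place of +11.2 kcal/mol.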